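A: Here is the step, drawn from start to end. `[Pd+:6]<-1([C@H:5](C(OC)=O)[CH2:4]c2c3ccncc3c(N)cc2)<-[P:1](C)(C)c2c([P:2]1(C)C)cccc2>>[PdH+:6]<-1<-2(<-[CH:4](c3c4c(c(N)cc3)cncc4)=[CH:5]2C(OC)=O)<-[P:2](c2ccccc2[P:1]1(C)C)(C)C`

B: Begin at the amino group, on a benzene ring fused to a pyridine ring. From that fused system we pass to C4, which carries H4, and on to C5, which carries a methyl ester. C5 is bonded to Pd6, and there the walk ends.

A: Which event does the drawing describe?

B: In kind, the step is a beta-hydride elimination at cationic palladium.

A: Where do the structures and figures come from?

B: The source of both energies and geometries is OrbMol v2, a neural network potential.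

A: Which atoms move?

B: By the drawing, Pd6-H4 forms, and C4-H4 breaks; C4 joins Pd6 as part of the bound alkene. The ester stays on C5 and the fused rings stay on C4 throughout.

A: How do I read the marks around the metal?

B: Arrows in the drawing mark atoms through which ligands lend electrons to the metal, and arrows from neighbouring carbons stand together for one side-on hold.

A: What else sits on Pd6?

B: At the start Pd6 holds bis(dimethylphosphino)benzene. P1 and P2 each carry two methyl groups, stand on neighbouring ring carbons and form a chelate ring with the metal.

A: Does the metal touch H4 before the step begins?

B: At the start H4 and C4 are held by Pd6 in an agostic contact, which the drawing omits.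

A: Which atoms face each other across Pd6?

B: At the start C5 stands across Pd6 from P1, at the end the former H4 from P2, and no rearranged form was computed.

A: And how do the alkene's groups lie?

B: The bound alkene ends with its two groups on opposite sides of the double bond.

A: What is the total charge?

B: The whole bears a single positive charge overall, with no counterion.

A: Now the shape. Follow the hydrogen first.

B: C4-H4 is 1.21 Å at the outset and 1.74 Å at the top. At the top Pd6-H4 is 1.59 Å, at the finish 1.58 Å.

A: And the carbons on the metal?

B: Pd6-C4 is 2.34 Å at the outset and 2.33 Å at the top. Pd6-C5 is 2.16 Å at the top, against 2.06 Å at the outset and 2.27 Å at the finish. C5-C4 is 1.49 Å at the outset, 1.41 Å at the top and 1.38 Å at the finish.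

A: What do the phosphorus atoms do meanwhile?

B: At the top Pd6-P1 stands at 2.26 Å; it is 2.32 Å at the outset and 2.22 Å at the finish. At the top Pd6-P2 comes to 2.31 Å; it is 2.24 Å at the outset and 2.34 Å at the finish. At the outset the angle C5-Pd6-P2 is 99°, at the top 99°, at the finish 93°.

A: Then the energies. At which level do they stand?

B: OrbMol v2 approximates ωB97M-V/def2-TZVPD, and a small network trained at this level on similar steps corrected the electronic energies.

A: From which point do we count?

B: The zero is the first minimum, in gas-phase electronic energy. The step needs a climb of 4.7 kcal/mol to the saddle point. The path was followed from a single starting conformer.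

A: And the balance between the two ends?

B: The end lies 2.7 kcal/mol above the start.

A: How far can we lean on these figures?

B: One barrier of the step, forward or back, lies near the method's error. Electronic energies hold no zero-point energy, and a hydrogen moves in this step.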